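Which bonds are new and which are changed when the two molecules of this step become one, and what is its reaction energy? On the left, `COC(=O)[N-:7][N+:9](C)=[CH2:8]` carries a methoxycarbonyl group on the negatively charged nitrogen N7 and a methyl group on the positively charged nitrogen N9, and its methylene carbon C8 is double-bonded to N9. Its partner `Fc1ccc([C:1]#[CH:2])cc1` has a para-fluorophenyl ring on the alkyne carbon C1 and one hydrogen on the terminal alkyne carbon C2. The right side is the single molecule `COC(=O)[N:7]1[N:9](C)[CH2:8][CH:2]=[C:1]1c1ccc(F)cc1`. The step drawn here, read from left to right, is a 1,3-dipolar cycloaddition of an azomethine imine to an alkyne. Two bonds are new on the product side. C8-C2 forms between the methylene carbon and the hydrogen-bearing end of the alkyne. N7-C1 forms between the nitrogen that carries the methoxycarbonyl group and the alkyne carbon that carries the aryl ring. No drawn bond is lost outright: C8-N9, double on the left, drops to a single bond, and C1-C2, triple on the left, is a double bond on the right. The formal charges at N7 and N9 are absent from the product, where both nitrogens are neutral. The product molecule holds a five-membered ring with two adjacent nitrogens. Both reaction energies are differences between the separate, relaxed molecules of the two sides, product side less reactant side; the geometries, the harmonic frequencies and the energies all come from one level, B3LYP-D3(BJ)/def2-SVP in the gas phase; the class is one in which two molecules become one; 298.15 K, every species an ideal gas at 1 atm. In electronic energy the reaction energy is -66.1 kcal/mol, in free energy -48.7 kcal/mol: this step's correction comes to +17.4 kcal/mol. By itself the entropy term is +14.2 kcal/mol: of two molecules' translation and rotation only one molecule's is left in the product; the remaining +3.2 kcal/mol of the correction comes from zero-point energy and thermal enthalpy. Leaving the class aside and counting all 22,021 computed steps in which two molecules become one, none larger than 28 non-hydrogen atoms, the corrections have their median at +18.1 kcal/mol; +16.1 kcal/mol to +19.7 kcal/mol holds four in five; so a step of no known class is estimated by its electronic reaction energy plus 18.1 kcal/mol, with 2.0 kcal/mol as the margin. The margin is too narrow for some kinds of joining, though, whose correction is only about 15 kcal/mol. In this class by itself 137 steps are counted: a median correction of +18.1 kcal/mol, with four in five from +16.6 kcal/mol to +19.4 kcal/mol; this step lies inside that range. For a further step of the class: add 18.1 kcal/mol to its electronic reaction energy to obtain the one in free energy; margin 1.5 kcal/mol, that range's farthest reach from its median; both margins are on the correction between the two kinds of energy, neither on the level's own error. This step by the coarser rule: -48.0 kcal/mol, against -48.7 kcal/mol from the calculation, a gap of 0.7 kcal/mol, inside that rule's margin of 2.0 kcal/mol. By the class's median, -66.1 kcal/mol plus 18.1 kcal/mol, the estimate for this step is -48.0 kcal/mol: a gap of 0.7 kcal/mol to the computed -48.7 kcal/mol, inside the class's margin of 1.5 kcal/mol; the two estimates are equally close.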